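`[CH:2]#[N+:4][O-:8].FC(F)(F)[N:6]=[CH2:9]`

A trifluoromethyl group sits on N6 of the imine, and the other end of its double bond, C9, is a methylene end with two hydrogens. The partner carries a single hydrogen on C2, and that is its one substituent. The reaction as drawn is `[CH:2]#[N+:4][O-:8].FC(F)(F)[N:6]=[CH2:9]>>FC(F)(F)[N:6]1[CH:2]=[N:4][O:8][CH2:9]1`.

The step drawn here, read from left to right, is a 1,3-dipolar cycloaddition of a nitrile oxide to an imine.

What is each molecule? In `[CH:2]#[N+:4][O-:8]` three atoms stand in a chain: C2 is joined to N4 by a triple bond, and N4 is joined to O8 by a single bond. N4 bears a formal positive charge and O8 a formal negative charge, so the molecule is neutral overall. In `[CH2:9]=[N:6]C(F)(F)F` the double bond joins N6 to C9, and neither atom bears a formal charge. The three fluorines stand on the carbon attached to N6.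

Which atoms join? The two ends of the chain meet the two ends of the double bond. Its carbon end, C2, meets the nitrogen N6, and its oxygen end, O8, meets the methylene carbon C9. Two bonds form: C2-N6 and O8-C9.

What becomes of the multiple bonds? N6-C9 drops to a single bond. C2-N4, drawn triple in the reactant, is drawn double in the product. Neither partner sheds an atom.

What is new in the product? The two new bonds close a ring of five atoms. C2 now bears N6 beside its hydrogen, N6 bears two ring carbons and the trifluoromethyl group, and no formal charge remains on N4 or O8.

Electronic energies in the gas phase, barriers from the separated molecules; both levels on geometries from B3LYP-D3(BJ)/def2-SVP. 14.1 kcal/mol at M06-2X/def2-TZVP, 11.9 kcal/mol at ωB97M-V/def2-TZVP: this step's barrier moves by -2.2 kcal/mol between the two. That move has a median of -2.5 kcal/mol in its class (57 steps computed alike) and runs from -3.3 kcal/mol to -1.6 kcal/mol in eight of ten: this step lies inside that span. What to allow for on a next step of this class computed alike: 0.9 kcal/mol around the barrier at M06-2X/def2-TZVP with the class's median added, as in eight of ten or more of these steps. For this step too the sum came within the allowance: 11.6 kcal/mol, 0.3 kcal/mol from its barrier at ωB97M-V/def2-TZVP; with nothing added the two barriers lie 2.2 kcal/mol apart; this step is itself among the 57 steps counted.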